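`CC(C)[C:3](=[CH2:8])[N-:7][N+:4]#[C:6]c1ccccc1`

As drawn, C6 carries a phenyl group, C8 is a methylene end with two hydrogens, and C3, next to C8, carries an isopropyl group: `CC(C)[C:3](=[CH2:8])[N-:7][N+:4]#[C:6]c1ccccc1>>CC(C)[C:3]1=[N:7][N:4]=[C:6](c2ccccc2)[CH2:8]1`.

As drawn, from left to right, this step is a 1,5-electrocyclisation of an N-vinyl nitrile imine.

What stands on the left? The molecule `[CH2:8]=[C:3]([N-:7][N+:4]#[C:6]c1ccccc1)C(C)C` is an open chain whose backbone runs through C8, C3, N7, N4 and C6. It has a double bond at C3-C8 and a triple bond at C6-N4, and two formal charges that cancel: negative on N7, positive on N4.

What stands on the right? The molecule `CC(C)[C:3]1=[N:7][N:4]=[C:6](c2ccccc2)[CH2:8]1` holds a new ring of five atoms, made up of C3, N7, N4, C6 and C8.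

Which bonds are new, and which are gone? One bond is new: C6-C8 forms between the two ends of the backbone. No connection between two atoms is lost in the drawing. Three bonds change their drawn order instead: C3-C8 drops to a single bond, N7-C3 rises to a double bond, and C6-N4 drops to a double bond.

Where are the formal charges on the right? There are none: N7 and N4 are both neutral, and each has a double bond to a ring carbon.

The level is B3LYP-D3(BJ)/def2-SVP in the gas phase, for geometries and harmonic frequencies too; the class is one in which one molecule becomes another; each reaction energy is the difference between the reactant and the product, each at its lowest located minimum: what the product side has, less what the reactant side has.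

A correction of +1.6 kcal/mol leads from this step's reaction energy of -39.9 kcal/mol in electronic energy to -38.3 kcal/mol with zero-point energy.

Every vibration keeps some energy even at absolute zero, its zero-point energy; the number of molecules stays the same, so no free motion is traded for vibration: the correction comes from vibrations that have grown stiffer or softer.

Across all classes, over 14,077 computed steps in which one molecule becomes another (none larger than 26 non-hydrogen atoms), 0.0 kcal/mol is the median correction, and from -0.9 kcal/mol to +1.8 kcal/mol lie four in five; where no class is known, nothing is added to the electronic reaction energy; keep a margin of 1.8 kcal/mol.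

Set apart as this class, 133 counted steps show a median correction of +1.5 kcal/mol, with +1.2 kcal/mol to +1.7 kcal/mol for four in five; this step's own correction lies inside that range.

The finer rule puts the reaction energy with zero-point energy of a further step of the class at its electronic reaction energy plus 1.5 kcal/mol, margin 0.3 kcal/mol, that range's farthest reach from its median; neither margin says how accurate a reaction energy is at this level: each measures the spread of the correction.

This step by the coarser rule: -39.9 kcal/mol unchanged, against -38.3 kcal/mol from the calculation, a gap of 1.6 kcal/mol, inside that rule's margin of 1.8 kcal/mol.

The class's rule yields -39.9 kcal/mol plus 1.5 kcal/mol, that is -38.4 kcal/mol, and leaves 0.1 kcal/mol to the computed -38.3 kcal/mol: inside the class's margin of 0.3 kcal/mol; the nearer estimate is the class's. With the geometries unchanged, a better level, ωB97M-V/def2-TZVP, gives this step an electronic reaction energy of -51.3 kcal/mol.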